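The forecaster saw the structures and the bonds that change, and it saw no number of the calculation. The step as drawn is `c1(-c2c(N3CCC4(CCNC4=O)CC3)c3[c:4](n[nH]c3nc2)[Cl:6])ccc2n(ncc2c1)C.C1CC[NH:3]C1>>c1cc(cc2cnn(C)c12)-c1cnc2c(c1N1CCC3(C(=O)NCC3)CC1)[c:4]([NH+:3]1CCCC1)n[nH]2.[Cl-:6]`. In the substrate, C4 belongs to a five-membered ring that holds two adjacent nitrogens, one of them bearing hydrogen, and C4 carries the chlorine Cl6. The pyrrolidine offers its ring nitrogen N3, which bears one hydrogen. The bond C4-N3 forms and the bond C4-Cl6 breaks. In the products N3 keeps its hydrogen and bears a positive charge, and the chlorine is chloride, an anion. As drawn, the step is an attack by a neutral amine on a heteroaryl carbon that carries chlorine.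

The forecaster reasoned that two neutral molecules giving a charge-separated pair with no base present would be costly. It thought C4 was a poorly activated centre in a five-membered azole. It reasoned that the amino group on the neighbouring pyridine ring would donate electrons and raise the barrier. It assumed that bringing two molecules together would add a penalty in free energy. The forecaster reasoned that the chloride would need help to leave as an ion. It argued that C4-N3 would have to be largely formed to push the chloride out, so that bond should be short at the saddle point. The forecaster expected C4-Cl6 to be clearly stretched from its length in the reactant.

Behind the energies and coordinates stands a neural network potential named OrbMol v2. Gas-phase free energy (298 K and 1 atm, low modes after Grimme) is meant, measured from the isolated molecules, except where stated. For the step as drawn, the calculation arrives at a barrier that comes to 41.3 kcal/mol. The blind forecast of 46.0 kcal/mol for the barrier lay 4.7 kcal/mol too high. The path was traced from one initial conformer.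

The next question is how far the two bonds have changed at the saddle point. Here GFN2-xTB supplied charges and Wiberg bond orders. The optimised structure shows C4-N3 with a bond order of 0.52 in the transition structure, beside C4-Cl6 with a bond order of 0.71. Between the two reacting molecules, the pyrrolidine has given up charge at the saddle point, and the substrate has taken up charge at the transition state.

The lengths come next, beginning with the bond to nitrogen. The product has C4-N3 at 1.45 Å at the end of the path. The saddle point has C4-N3 of length 1.78 Å at the saddle point. The guess of 1.65 Å for C4-N3 turned out 0.13 Å too short. For the bond to chlorine, the reactant shows a C4-Cl6 distance of 1.72 Å at the path's reactant end, and the saddle point shows C4-Cl6 of length 1.95 Å at the saddle point. The guess of 2.30 Å for C4-Cl6 proved 0.35 Å too long. The potential approximates ωB97M-V/def2-TZVPD. A fit to DFT on similar steps lowered the energy of the saddle point by three tenths of a kcal/mol.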